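`C[C:1]#[N+:7][O-:6].CCN(C)[C:9]#[N:5]>>CCN(C)[c:9]1[o:6][n:7][c:1](C)[n:5]1`

`[CH:1]#[N+:7][O-:6].CCN(C)[C:9]#[N:5]>>CCN(C)[c:9]1[o:6][n:7][cH:1][n:5]1`

Each of the two reactions drawn here, read from left to right, is a 1,3-dipolar cycloaddition of a nitrile oxide to a cyano group.

One change separates the two structures: the methyl member has a methyl group on C1 of the nitrile oxide, and the hydrogen member has a hydrogen atom there. Each nitrile oxide is a three-atom unit: C1 is triple-bonded to N7, which carries the formal plus charge, and N7 is singly bonded to O6, which carries the formal minus charge. The partner is the same molecule in both reactions: an amine nitrogen bearing an ethyl group, a methyl group and a cyano group, whose carbon is C9 and whose nitrogen is N5. Careful, that methyl group on the amine nitrogen is common to both members and is not the varied one.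

In both reactions two new bonds form: C1-N5 at one end of the nitrile oxide and O6-C9 at the other. As drawn, no bond breaks. C1-N7 and N5-C9 are triple bonds in the reactants and ring bonds in the products. The varied group sits directly on C1, an atom of the new bond C1-N5. Each product is a five-membered oxadiazole ring, running O6, N7, C1, N5, C9 and back to O6, with the formal charges gone. C9 keeps its amine nitrogen in both products; C1 carries the methyl group in the methyl member's product and the hydrogen atom in the hydrogen member's.

Both kinds of energy are computed on one set of geometries, optimised at B3LYP-D3(BJ)/def2-SVP, with the harmonic frequencies from there; which barrier is the lower is said only for gaps over 1.0 kcal/mol; the barriers are given at B3LYP-D3(BJ)/def2-SVP, in the gas phase, all of them; for either member a barrier is the height above the separated molecules; a free energy here means 298.15 K and an ideal gas at 1 atm for every molecule; at the saddle point the two molecules move as one: of two molecules' translation and rotation only one molecule's is left, and the free energy counts that loss where the electronic energy does not. In electronic energy the barrier is 8.2 kcal/mol for the methyl member and 9.5 kcal/mol for the hydrogen member, a gap of 1.3 kcal/mol with the methyl member as the lower. The methyl member's barrier stands at 19.9 kcal/mol and the hydrogen member's at 21.4 kcal/mol in free energy; the methyl member's is the lower by 1.5 kcal/mol. Between electronic energy and free energy the two barriers move by +11.7 kcal/mol (the methyl member) and +11.9 kcal/mol (the hydrogen member); the hydrogen member's barrier less the methyl member's makes a gap of +1.3 kcal/mol before the change and of +1.5 kcal/mol after, a move of 0.2 kcal/mol. Among 60 counted pairs that 45 reactions of the class form, a gap moves by 0.7 kcal/mol in the median where a barrier moves by 12.4 kcal/mol (sizes alone), and by 1.2 kcal/mol or less in eight pairs of ten; 44 of the pairs have a gap that is called in electronic energy: in free energy the order is kept in 36 of these, turned round in none and too close to call in 8; the count takes in this pair too. Where a further pair of the class comes in, the estimate of the gap in free energy is the gap in electronic energy, to within 1.2 kcal/mol in eight cases of ten; against a gap's 0.7 kcal/mol, a barrier's own median move is 12.4 kcal/mol: twice as much or more; these numbers leave aside how near the harmonic treatment comes to the truth. This pair's gap moves by 0.2 kcal/mol, within the allowance of 1.2 kcal/mol; and the order stands: the lower barrier is the methyl member's in electronic energy and in free energy.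

How often such an estimate holds was counted on some computed cases of the class; for further cases it may hold less often.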